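`CC[N:9]1[CH2:3][CH2:6][C:2]1=O>>CC[N:9]=[C:2]=O.[CH2:3]=[CH2:6]`

`O=[C:2]1[CH2:6][CH2:3][N:9]1c1ccc(F)cc1>>O=[C:2]=[N:9]c1ccc(F)cc1.[CH2:6]=[CH2:3]`

The two reactions drawn here belong to one class: read from left to right, each is a [2+2] cycloreversion of a beta-lactam to an alkene and an isocyanate.

The single change is the group on the ring nitrogen, N9: the ethyl member carries an ethyl group there, and the 4-fluorophenyl member carries a 4-fluorophenyl ring, with its fluorine on the ring carbon opposite the one bonded to the nitrogen. The rest of the two drawings is the same. Each starting material is a four-membered lactam ring made of one nitrogen, one carbonyl carbon and two methylene carbons. Going round the ring, N9 is bonded to the methylene C3, C3 to the methylene C6, C6 to the carbonyl carbon C2, and C2 back to N9. In both members, two ring bonds that share no atom break: C6-C2 and C3-N9. The changed group therefore sits directly on a reacting atom, one that gives up a ring bond. C6-C3 rises to a double bond, and N9-C2 rises to a double bond. The ring comes apart into two molecules. C3 and C6 end up in ethene, in both members. N9, C2 and the carbonyl oxygen stay with the group on nitrogen as the isocyanate: ethyl isocyanate from the ethyl member, 4-fluorophenyl isocyanate from the 4-fluorophenyl member.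

Both media use one set of geometries, optimised in the gas phase; which barrier is the lower is said only for gaps over 1.0 kcal/mol; the two barriers have the same kind of zero: the reactant at its lowest located minimum; the numbers compared are electronic energies at B3LYP-D3(BJ)/def2-SVP. In the gas phase one finds a barrier of 58.6 kcal/mol for the ethyl member and of 58.4 kcal/mol for the 4-fluorophenyl member; with 0.2 kcal/mol between the two, the barriers are too close to call. For the ethyl member the barrier in a conductor-like polarizable continuum model of acetonitrile is 60.1 kcal/mol, for the 4-fluorophenyl member it is 58.7 kcal/mol: the 4-fluorophenyl member has the lower barrier, by 1.4 kcal/mol. Going from the gas phase to the conductor-like model of acetonitrile, the barrier of the ethyl member moves by +1.5 kcal/mol, that of the 4-fluorophenyl member by +0.3 kcal/mol; taken as the 4-fluorophenyl member's barrier less the ethyl member's, the gap is -0.2 kcal/mol in the gas phase and -1.4 kcal/mol in the conductor-like model of acetonitrile, a move of 1.2 kcal/mol. Among 41 counted pairs that 32 reactions of the class form, the sizes of the moves have these medians: 0.7 kcal/mol for a barrier, 0.9 kcal/mol for a gap; for eight of ten gaps the move is 1.3 kcal/mol or less; the order that is called in the gas phase, in 12 pairs, stands in the conductor-like model of acetonitrile in 12, is turned round in none and is too close to call in none; this pair is one of those counted. For a further pair of this class, the gap in the conductor-like model of acetonitrile is estimated as the gap in the gas phase, plus or minus 1.3 kcal/mol in eight cases of ten; a single barrier moves no further here than a gap: 0.7 kcal/mol in the median against 0.9 kcal/mol; these numbers are on the change of medium alone, not on how true the continuum model is. The gap of this pair moves by 1.2 kcal/mol, which lies within the 1.3 kcal/mol that covers eight cases of ten; the order of the two is too close to call in the gas phase and called in the conductor-like model of acetonitrile, with the 4-fluorophenyl member the lower.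

How often such an estimate holds was counted on some computed cases of the class; for further cases it may hold less often.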